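`CC(C)(C)[C@H:6]1[C:9](=O)[CH:5]=[C:2]1Cl`

A: The ring of the reactant has four atoms: C6, C9, C5 and C2. C6 carries a tert-butyl group and a hydrogen, C2 carries the chlorine, C9 is the carbonyl carbon, and C5 carries a hydrogen. C5 and C2 share the ring double bond.

B: And where does the drawing go from there?

A: Here is the whole change: `CC(C)(C)[C@H:6]1[C:9](=O)[CH:5]=[C:2]1Cl>>CC(C)(C)/[CH:6]=[C:2](\Cl)[CH:5]=[C:9]=O`

As drawn, from left to right, this step is an electrocyclic ring opening of a cyclobutenone to a vinylketene.

B: Then which bonds change as drawn?

A: C9-C6 breaks. C5-C2 drops to a single bond, C2-C6 rises to a double bond, and C9-C5 rises to a double bond. The ring is gone, and the chlorine stays on C2 in an open chain.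

B: How long is the breaking bond at the saddle point?

A: The calculation has C9-C6 measuring 1.57 Å at the reactant end of the path and C9-C6 measuring 2.13 Å at the transition state.

B: How far has it come, and do the bonds around it keep pace?

A: Here, by bond order is meant the Wiberg bond order in the IAO basis, by charge the IAO charge, at B3LYP-D3(BJ)/def2-SVP. C9-C6 stands at 58% of its change in bond order at the transition state, with C9-C6 with a bond order of 0.40. Around the ring, the saddle point has C9-C5 with a bond order of 1.34, C2-C6 with a bond order of 1.33 and C5-C2 with a bond order of 1.38.

B: Does either end of the breaking bond change its charge on the way?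

A: The carbonyl end has C9 with a charge of 0.37 e at the reactant end of the path and C9 with a charge of 0.40 e at the transition state. The other end has C6 with a charge of -0.16 e at the reactant end of the path and C6 with a charge of -0.21 e at the transition state.

B: Where does this structure lie between reactant and product?

A: The saddle point is central. The optimised structure has a single imaginary frequency of 514i cm-1, and the path has a single stage.

B: How high is the climb, then?

A: Energies are given in electronic energy at ωB97M-V/def2-TZVP//B3LYP-D3(BJ)/def2-SVP in the gas phase and a barrier is counted from the reactant at its lowest located minimum, unless something else is named. The step has a 27.9 kcal/mol barrier above the reactant at its lowest located minimum, in electronic energy at ωB97M-V/def2-TZVP//B3LYP-D3(BJ)/def2-SVP in the gas phase.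

B: Does a continuum solvent move that?

A: The barrier, counted from the reactant at its lowest located minimum, rises by 1.6 kcal/mol on the way from the gas phase into the SMD (solvation model based on density) continuum model of acetonitrile, at B3LYP-D3(BJ)/def2-SVP, in electronic energy.

B: And where does the step end?

A: The open chain comes with a reaction energy that comes to 2.7 kcal/mol between the reactant and the product, each at its lowest located minimum, in electronic energy at ωB97M-V/def2-TZVP//B3LYP-D3(BJ)/def2-SVP in the gas phase.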